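Note to self, start from the drawing: `CC(=O)O[C:1](/[CH:8]=[CH:2]\[CH:10]=[CH:4]/[CH:11]=[CH2:9])=[CH2:6]>>CC(=O)O/[C:1]1=[CH:8]/[CH:2]=[CH:10]\[CH:4]=[CH:11]/[CH2:9][CH2:6]1`. The chain runs C6, C1, C8, C2, C10, C4, C11, C9: eight carbons, four double bonds, and a methylene end at each terminus. C6 is bonded to C1, and C1 carries the acetoxy group through its oxygen. C9 is bonded to C11, and C11 carries a hydrogen. That puts the acetoxy group next to one reacting atom, C6, and leaves the carbon next to the other reacting atom, C9, with no substituent.

Across the arrow, C9-C6 forms, a new bond between the two methylene ends, and the product is a ring of eight carbons. Along the chain, C1-C6 drops to a single bond, C8-C1 rises to a double bond, C2-C8 drops to a single bond, C10-C2 rises to a double bond, C4-C10 drops to a single bond, C11-C4 rises to a double bond and C9-C11 drops to a single bond.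

The step drawn here, read from left to right, is an 8 pi electrocyclic ring closure of an octatetraene. The barrier is counted from the lowest conformer of the tetraene; the reactant end of the computed path is a coiled form of the chain that lies above that conformer, so a height counted from that end is smaller and is not the barrier of the reaction.

The saddle point and the minima on both sides were optimised at B3LYP-D3(BJ)/def2-SVP. Every other level here is a single point on those structures. Open questions: how high is the barrier at each level, where does the product end sit at each, and how far does each single point land from the geometry's own barrier?

Unless something else is named, an energy here is an electronic energy at B3LYP-D3(BJ)/def2-SVP in the gas phase and a barrier is counted from the reactant at its lowest located minimum. The optimised structures give an 8.8 kcal/mol barrier above the reactant at its lowest located minimum, in electronic energy at B3LYP-D3(BJ)/def2-SVP in the gas phase. Swapping the functional and keeping the basis set brings a 7.9 kcal/mol barrier above the reactant at its lowest located minimum, in electronic energy at PBE0-D3(BJ)/def2-SVP//B3LYP-D3(BJ)/def2-SVP in the gas phase. The remaining single point, with its own functional and basis set, comes to an 11.9 kcal/mol barrier above the reactant at its lowest located minimum, in electronic energy at ωB97X-D/6-311+G(d,p)//B3LYP-D3(BJ)/def2-SVP in the gas phase.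

Now the product end of the step. The optimised pair of minima has a -14.8 kcal/mol reaction energy between the reactant and the product, each at its lowest located minimum, in electronic energy at B3LYP-D3(BJ)/def2-SVP in the gas phase. The single point on the same basis set has a -20.5 kcal/mol reaction energy between the reactant and the product, each at its lowest located minimum, in electronic energy at PBE0-D3(BJ)/def2-SVP//B3LYP-D3(BJ)/def2-SVP in the gas phase. The remaining single point has a -17.4 kcal/mol reaction energy between the reactant and the product, each at its lowest located minimum, in electronic energy at ωB97X-D/6-311+G(d,p)//B3LYP-D3(BJ)/def2-SVP in the gas phase.

Back to the barrier, for the distance of each single point from the geometry's own level, in the same order. Set against B3LYP-D3(BJ)/def2-SVP, PBE0-D3(BJ)/def2-SVP//B3LYP-D3(BJ)/def2-SVP moves the barrier, counted from the reactant at its lowest located minimum, by 0.9 kcal/mol: the two values count as about the same; both barriers are in electronic energy in the gas phase. Then the remaining one: set against B3LYP-D3(BJ)/def2-SVP, ωB97X-D/6-311+G(d,p)//B3LYP-D3(BJ)/def2-SVP raises the barrier, counted from the reactant at its lowest located minimum, by 3.1 kcal/mol; both barriers are in electronic energy in the gas phase.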